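On seeing the two structures, the forecaster thought of a group transfer in which two hydrogen atoms cross from one molecule to the other inside a cyclic array. The drawn structures give the bookkeeping: partner A is `N[CH2:7][CH2:2]N`, which bears C2, H7, C7 and H2, and partner B is `[CH2:4]=[CH2:5]`, which bears C4 and C5. H7-C7 and H2-C2 break, C5-H7 and C4-H2 form, C7-C2 rises to a double bond and C5-C4 drops to a single bond. The reacting atoms form a ring of six at the transition state.

The forecaster reasoned that the hydrogens leave unactivated carbon-hydrogen bonds (mistakenly, as each bond is α to an amino nitrogen, which weakens it) and that nothing in the products supplies a strong driving force. It reasoned further that both of these bonds would have to stretch at once, so the barrier should be high when counted from the weakly bound encounter complex. The forecaster argued that the two ends of each molecule are equivalent, so the two forming bonds should have equal lengths at the saddle point. The forecaster assumed a step close to thermoneutral, so each hydrogen was expected to sit roughly midway between its two carbons. The transition state should therefore be central.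

The calculation locates one saddle point for the exchange, and the path has a single stage. The geometry comes before the energy. On the side of H7, the optimised structure has C5-H7 measuring 1.53 Å at the transition state, and the forecast of 1.46 Å for C5-H7 came out 0.07 Å too short, which counts as a hit. The partner bond on that side, the one being given up, appears with H7-C7 measuring 1.26 Å. On the side of H2 the saddle point shows C4-H2 measuring 1.31 Å. The forecast of 1.46 Å for C4-H2 came out 0.15 Å too long, which counts as a hit. Its breaking counterpart is found with H2-C2 measuring 1.44 Å. Setting the two new bonds side by side, C5-H7 at the transition state, 1.53 Å, is longer than C4-H2, 1.31 Å.

How high does this geometry lie? As a convention for the energies, barriers are counted from the complex of the two partners; unless something else is named they are given in electronic energy, in the gas phase, at ωB97M-V/def2-TZVP//B3LYP-D3(BJ)/def2-SVP. The climb to the saddle point comes out as a barrier of 50.2 kcal/mol in electronic energy above the complex of the two partners at ωB97M-V/def2-TZVP//B3LYP-D3(BJ)/def2-SVP in the gas phase. Regarding that height, the blind forecast of 50.0 kcal/mol for the barrier in electronic energy above the complex of the two partners at ωB97M-V/def2-TZVP//B3LYP-D3(BJ)/def2-SVP in the gas phase came out 0.2 kcal/mol too low, which counts as a hit. Across the whole step the calculation returns a reaction energy of -11.1 kcal/mol in electronic energy between the minima at the two ends of the path at ωB97M-V/def2-TZVP//B3LYP-D3(BJ)/def2-SVP in the gas phase. At this level and between these minima, the step is more exothermic than the nearly thermoneutral one that the forecaster assumed.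

What remains is how far the bonding has changed at the saddle point. For this purpose bond orders are Wiberg bond orders in the IAO basis and charges are IAO charges, at B3LYP-D3(BJ)/def2-SVP. For the pair of bonds at H7, C5-H7 has covered 35% of the way to its product bond order at the transition state and H7-C7 has covered 36% of the way to its product bond order. For the pair at H2, C4-H2 has covered 56% of the way to its product bond order and H2-C2 has covered 57% of the way to its product bond order. Over the whole set, the four forming and breaking bonds have made 46% of their change in bond order on average. As to the position of the saddle point along the path, the blind forecast that the transition state would be central holds: this is a central transition state.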